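`CC(C)O[C@@H:6]1[CH:5]=[CH:1][CH2:4][S:3]1(=O)=O`

Start with what hangs on the ring. C6 carries the isopropoxy group through its oxygen and is joined to S3, which bears two oxygens. C4, on the other side of S3, is a plain methylene. C5 and C1 link C6 to C4 and are joined by the one drawn double bond within the ring. The drawing is a five-membered ring. The whole change is `CC(C)O[C@@H:6]1[CH:5]=[CH:1][CH2:4][S:3]1(=O)=O>>CC(C)O/[CH:6]=[CH:5]/[CH:1]=[CH2:4].O=[S:3]=O`. C6-S3 and C4-S3 both break, and sulfur dioxide leaves. C6-C5 rises to a double bond, C1-C4 rises to a double bond, and C5-C1 drops to a single bond. What remains is an open diene with the isopropoxy group on one end.

From the structures one would expect a pericyclic ring opening. The forecaster reasoned that both carbon-sulfur bonds should lengthen through a single transition state while the pi system reorganises. It expected one stage and no hidden intermediate.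

The forecaster argued that the substituents should decide how unevenly the two bonds go. The oxygen lone pair of the isopropoxy group should help C6 with any positive or radical character as its bond to sulfur stretches. C6 should also gain conjugation with the new diene. The plain methylene at C4 was thought to have no such help. The forecaster concluded that C6-S3 should be the weaker bond and should lengthen first, with C4-S3 following.

The forecaster assumed that extruding sulfur dioxide from the unsubstituted ring should take considerable heat. It reasoned that one alkoxy group on a carbon next to sulfur should lower the cost by easing the bond that goes first. From this it guessed a definite figure for the barrier.

The forecaster reasoned that the step should be uphill in electronic energy and that an uphill step should put its transition state beyond the midpoint. It argued that conjugation in the forming diene should pull the transition state back, and it judged the position central.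

Now follow the atoms from the reactant end to the product end. For all that comes next, the level is B3LYP-D3(BJ)/def2-SVP in the gas phase and the energies are given in electronic energy, unless something else is named; a barrier is counted from the minimum at the reactant end of the path. By bond order is meant the Wiberg bond order in the IAO basis, by charge the IAO charge. The two bonds to sulfur are the things to watch along the path, and the first stop is near the opening of the stretch where bonds change. 2% into the stretch of the path in which the bonds change, the electronic energy at B3LYP-D3(BJ)/def2-SVP in the gas phase stands at 2.7 kcal/mol above the minimum at the reactant end of the path; C6-S3 is 1.97 Å long (bond order 0.61), C4-S3 is 1.86 Å long (0.72).

The same two bonds deserve a second look further along.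
50% into that stretch the energy stands at 10.3 kcal/mol; C6-S3 is 2.41 Å long (bond order 0.31), C4-S3 is 2.01 Å long (0.58).

Where does the transition state lie? The transition state comes at 56% of the stretch of the path in which the bonds change. As for its position, the blind forecast that the transition state would be central holds: judged by how far the bond changes have come, the transition state is central.

How high is that point? The climb comes out as a barrier of 10.6 kcal/mol in electronic energy above the minimum at the reactant end of the path at B3LYP-D3(BJ)/def2-SVP in the gas phase. Beside it stands a barrier of 23.0 kcal/mol in electronic energy above the minimum at the reactant end of the path at ωB97M-V/def2-TZVP//B3LYP-D3(BJ)/def2-SVP in the gas phase. The blind forecast of 34.0 kcal/mol for the barrier in electronic energy above the minimum at the reactant end of the path at B3LYP-D3(BJ)/def2-SVP in the gas phase lies 23.4 kcal/mol over the calculated value.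

Now the overall shape of the path. The blind forecast that the path would run in one stage holds: along the path the bonds change in one stage.

Do the two bonds to sulfur change together or one after the other? Each has its own place on the path. C6-S3 is half changed at 47% of the stretch of the path in which the bonds change, and C4-S3 is half changed at 63% of that stretch. The blind forecast that C6-S3 would change before C4-S3 along the path has the numbers leaning in its favour: they put C6-S3 ahead, though not by enough on every measure for a firm call.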